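We put the structure on the board: `CC(C)c1ccccc1Sc1ccc(/C=C/C(=O)[N:4]2[CH2:1][CH2:5][O:3][C@@H:6]([c:7]3nnn[nH]3)[CH2:2]2)cc1[N+](=O)[O-]` Starting at the isopropyl end, we walk along a benzene ring to the sulfur, cross to another benzene ring that carries the nitro group beside that sulfur, and follow the alkene to the amide carbonyl. That carbonyl sits on N4, and from N4 we go around the ring through C1, C5, O3, C6 and C2 and back to N4. At C6 hangs the tetrazole, joined through C7. The moving part is that ring, C1-C5-O3-C6-C2-N4. No bond forms or breaks: this is a morpholine ring leaving its chair. Everything from the isopropyl group to the carbonyl rides along in our picture. A neural network potential named OrbMol v2 yielded both geometries and energies. C7 on C6 is equatorial in the starting chair. The ring begins as a chair and finishes as a twist-boat.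

The forecaster treated the far aryl sulfide, nitro and isopropyl groups as spectators, allowing them only a faint effect on how strongly the amide nitrogen donates. A plain carbon ring passing out of its chair served as the yardstick, and O3 seemed to remove some axial hydrogens while bringing shorter bonds, leaving the torsional cost similar or a little lower. The amide nitrogen N4 looked planar, which already distorted the chair at that end and softened the torsions about C1-N4 and C2-N4, and that argued for a slightly lower barrier. The amide had to stay conjugated throughout, however, so the forecaster pictured the ring pivoting mainly around the C5-O3-C6 side, which limited the relief. The tetrazole was thought to lean its acidic hydrogen toward O3 in a weak contact at the start. In the end form C7 was pictured as pseudo-equatorial or slightly flagpole-like, at a small steric cost, while the ring hydrogen might reach toward the amide oxygen or keep its contact with O3. Such a contact in the gas phase could repay part of the cost at the end point, though less in the strained, eclipsed transition region, and on this reasoning the forecaster settled on a barrier just under the yardstick and an end point about level with it.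

Now we turn to the calculation and walk the path point by point. The potential mimics ωB97M-V in def2-TZVPD. We begin at the nitrogen end of the ring. At the transition state the total of the bond angles around N4 comes to 360°; it is about 360° in the chair and about 360° in the twist-boat. Then we step back and take in the whole ring. At the saddle point the total pucker of the ring comes to 0.58 Å; it is 0.56 Å in the chair and 0.72 Å in the twist-boat. Barriers start from the first minimum, in gas-phase electronic energy. Our path crosses a 7.4 kcal/mol barrier. The path was followed from a single starting conformer. Against that number we hold up the forecast. The guess of 9.5 kcal/mol for the barrier turned out 2.1 kcal/mol too high. Now we carry on to the far end of the path. Counted from the start, the final form is 3.7 kcal/mol higher. That leaves a barrier of 3.7 kcal/mol for the way back. For the end minus the start the forecast was 5.0 kcal/mol, 1.3 kcal/mol too high. The other chair lies beyond this step and was left out.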